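Which bonds change in the step `O=[C:8]1[N:5]=[C:2](O)N[CH2:7]1>>O=[C:8]=[N:5][C@:2]1(O)N[CH2:7]1`, what stands at the reacting atoms, and what does the calculation give for its barrier?

The step makes one bond and breaks one: C7-C2 forms and C7-C8 breaks, while C8-N5 rises to a double bond and C2-N5 drops to a single bond. What is called its class here: steps of two public data sets, computed anew, whose bonds form, break and change in order between the same elements and in the same pattern as this one's.

The reactant is a five-membered ring of three carbons and two nitrogens, with C8, N5, C2, an unlabelled ring nitrogen and C7 in that order around it. C8 is a carbonyl carbon: it carries an oxygen outside the ring by a double bond and has single bonds to N5 and C7. N5 bears no hydrogen and is joined to C2 by the one carbon-nitrogen double bond of the ring. C2 carries a hydroxy group and is also bonded to the unlabelled nitrogen, which bears one hydrogen. C7 is a methylene carbon between that nitrogen and C8. C2 and C7 are thus both neighbours of the same nitrogen. The ring carries no substituent beyond the carbonyl oxygen and the hydroxy group, and every atom keeps the hydrogens it has as drawn. At the saddle point the reacting atoms C7, C2, N5 and C8 form a ring of four atoms.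

The product `O=[C:8]=[N:5][C@@:2]1(O)[CH2:7]N1` has a new three-membered ring of C2, C7 and the unlabelled nitrogen, an aziridine. C2 is now a stereocentre bearing the hydroxy group and N5 outside that ring, and N5 and C8 belong to an isocyanate group, with C8 doubly bonded to both N5 and its oxygen.

Both barriers are electronic energies in the gas phase, counted from the minimum at the reactant end of the path, on geometries from B3LYP-D3(BJ)/def2-SVP. This step's barrier reads 79.6 kcal/mol at B3LYP/def2-SVP and 79.7 kcal/mol at B3LYP-D3(BJ)/def2-SVP, a move by +0.1 kcal/mol. The 135 steps of its class computed alike show -0.6 kcal/mol in the median for that change, eight of ten between -1.4 kcal/mol and +0.3 kcal/mol: this step lies inside that span. A next step of this class computed alike: its barrier at B3LYP/def2-SVP plus the class's median, give or take 0.9 kcal/mol, is what to expect at B3LYP-D3(BJ)/def2-SVP: it held in eight of ten or more of these steps. This step's own sum, 79.0 kcal/mol, misses its barrier at B3LYP-D3(BJ)/def2-SVP by 0.7 kcal/mol: within the allowance; taken as it is, the barrier at B3LYP/def2-SVP misses that at B3LYP-D3(BJ)/def2-SVP by 0.1 kcal/mol; this step is one of the 135 steps counted.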